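In the step `COB(OC)[C@@H]1[C@@H](C)[C@H:9]2[CH:7]=[CH:6][C@@H:4]1[C:3](=O)[O:1]2>>O=[C:3]=[O:1].COB(OC)[C@@H]1[C@@H](C)[CH:9]=[CH:7][CH:6]=[CH:4]1`, a bridge joins C4 to C9 through the carbonyl carbon C3 and the oxygen O1. C4 is bonded to the ring carbon that carries the dimethoxyboryl group, and C9 is bonded to the ring carbon that carries the methyl group. C6 and C7 share the double bond of the six-membered ring, with C6 bonded to C4 and C7 bonded to C9. Two bonds break, C4-C3 and C9-O1. As drawn, C4-C6 rises to a double bond, C7-C9 rises to a double bond, C6-C7 drops to a single bond, and O1-C3 rises to a double bond.

The step drawn here, read from left to right, is a retro-Diels-Alder loss of carbon dioxide from the bicyclic adduct of a 2-pyrone and an alkene.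

The forecaster reasoned that C9-O1 would be the weaker and more polarized of the two breaking bonds. It reasoned that the lone pairs on O1 and incipient conjugation of C9 with C6-C7 would assist that cleavage. It expected the stronger bond C4-C3 to need C3 already gaining double-bond character toward its second oxygen. The forecaster concluded that C9-O1 would stretch first and that C4-C3 would go along in the same concerted motion. The forecaster pictured a single transition state and a profile in one stage with no intermediate. The transition state should lie central, with bond breaking substantial and the diene still unfinished. The forecaster inferred the height of the barrier from the gentle heating that such bicyclic lactones were thought to need.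

Barriers are counted from the minimum at the reactant end of the path; unless something else is named they are given in electronic energy, in the gas phase, at B3LYP-D3(BJ)/def2-SVP. The bond orders are of Wiberg's kind, in the IAO basis.

On the climb, attention goes to C9-O1 and C4-C3: at 26% of the stretch of the path in which the bonds change the electronic energy at B3LYP-D3(BJ)/def2-SVP in the gas phase is 22.7 kcal/mol above the minimum at the reactant end of the path, with C4-C3 at 1.57 Å (bond order 0.87), C9-O1 at 1.93 Å (0.60).

Where does the transition state lie? The transition state lies at 53% of the stretch of the path in which the bonds change. The blind forecast that the transition state would be central holds: judged by how far the bond changes have come, the transition state is central.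

The climb to the saddle point comes out as a 31.2 kcal/mol barrier in electronic energy above the minimum at the reactant end of the path at B3LYP-D3(BJ)/def2-SVP in the gas phase. Beside that figure stands a 38.1 kcal/mol barrier in electronic energy above the minimum at the reactant end of the path at ωB97M-V/def2-TZVP//B3LYP-D3(BJ)/def2-SVP in the gas phase. The blind forecast of 28.0 kcal/mol for the barrier in electronic energy above the minimum at the reactant end of the path at B3LYP-D3(BJ)/def2-SVP in the gas phase lies 3.2 kcal/mol under the calculated value.

Do the two breaking bonds change together or one after the other? The blind forecast that C9-O1 would change before C4-C3 along the path holds: along the path C9-O1 changes before C4-C3. In figures, C9-O1 reaches half of its change at 38% of the stretch of the path in which the bonds change, and C4-C3 reaches half of its change at 62% of that stretch. C9-O1 is further along than C4-C3 at the transition state.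

In how many stages does the path run? The blind forecast that the path would run in one stage holds: along the path the bonds change in one stage.

On the descent the bonds to watch remain C4-C3 and C9-O1. At 96% of the stretch of the path in which the bonds change the electronic energy at B3LYP-D3(BJ)/def2-SVP in the gas phase is 12.6 kcal/mol above the minimum at the reactant end of the path, with C4-C3 at 2.33 Å (bond order 0.10), C9-O1 at 2.51 Å (0.02).

At 96% of that stretch the path is not yet at its end: the energy there lies 21.3 kcal/mol above the minimum at the product end of the path. The calculation gives a -8.7 kcal/mol reaction energy in electronic energy between the minima at the two ends of the path at B3LYP-D3(BJ)/def2-SVP in the gas phase.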